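A: Begin at the reactant end of the path, with the structure as drawn: `CC(C)[C:4]#[N+:2][N-:8][C:7](=[O:5])c1ccccc1`. C4 carries an isopropyl group and is triple-bonded to N2. N2 bears the positive charge and is bonded to N8, which bears the negative charge. N8 is bonded to C7, and C7 carries a phenyl ring and a double bond to O5.
B: So C4, N2, N8, C7 and O5 make one open chain, with C4 and O5 at its two ends. What does the step do with that chain?
A: Drawn with its labels, the step is `CC(C)[C:4]#[N+:2][N-:8][C:7](c1ccccc1)=[O:5]>>CC(C)[c:4]1[n:2][n:8][c:7](-c2ccccc2)[o:5]1`. The step drawn here, read from left to right, is a ring closure of an N-acyl nitrile imine to a 1,3,4-oxadiazole.
B: Which bond is new?
A: One bond forms, C4-O5, and it joins the two ends of the chain. The product has a five-membered ring with two carbons, two nitrogens and one oxygen. Its drawing carries no formal charges.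
B: And the two substituents?
A: The isopropyl group stays on C4 and the phenyl ring stays on C7. No atom leaves, and reactant and product hold the same atoms.
B: What happens to the bonds next to the new one, and how do we follow them?
A: Bond orders are Wiberg bond orders in the IAO basis. C7-O5 drops to a single bond, and N8-C7 gains double-bond character. C4-N2 is drawn triple in the reactant and drops to a double bond inside the ring of the product.
B: On what footing do the energies stand?
A: The level is B3LYP-D3(BJ)/def2-SVP in the gas phase and the energies are given in electronic energy, unless something else is named; a barrier is counted from the minimum at the reactant end of the path. The path has a single stage.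
B: How far apart are C4 and O5 near the start of the stretch in which the bonds change, and where does the energy stand?
A: 1% into the stretch of the path in which the bonds change, the electronic energy at B3LYP-D3(BJ)/def2-SVP in the gas phase stands at 5.1 kcal/mol above the minimum at the reactant end of the path; C4-O5 is 2.57 Å long (bond order 0.10).
B: Where does the transition state lie?
A: The transition state lies at 27% of the stretch of the path in which the bonds change.
B: How high is the barrier up to it?
A: The climb comes out as a barrier of 6.1 kcal/mol in electronic energy above the minimum at the reactant end of the path at B3LYP-D3(BJ)/def2-SVP in the gas phase. Beside it stands a barrier of 4.6 kcal/mol in electronic energy above the minimum at the reactant end of the path at ωB97M-V/def2-TZVP//B3LYP-D3(BJ)/def2-SVP in the gas phase.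
B: How far has the bond change come at the transition state?
A: Judged by how far the bond change has come at the transition state, 15% (under 40% early, over 60% late), the transition state is early; the per cent of the stretch says where it lies on the way, which is another measure.
B: What do C4 and O5 show at the transition state?
A: 27% into the stretch of the path in which the bonds change, the electronic energy at B3LYP-D3(BJ)/def2-SVP in the gas phase stands at 6.1 kcal/mol above the minimum at the reactant end of the path; C4-O5 is 2.33 Å long (bond order 0.20). At 27% of that stretch the path is not yet at its end: the energy there lies 38.4 kcal/mol above the minimum at the product end of the path. The step comes out with a reaction energy of -32.3 kcal/mol in electronic energy between the minima at the two ends of the path at B3LYP-D3(BJ)/def2-SVP in the gas phase. This step's reaction energy is better taken from ωB97M-V/def2-TZVP, which on the same geometries gives -39.9 kcal/mol.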